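Which bonds change, and between which atoms, in the step `CC[CH:7]=[C:3]=O.FC(F)(F)c1cccc([CH:8]=[O:4])c1>>CC[C@H:7]1[C:3](=O)[O:4][C@@H:8]1c1cccc(C(F)(F)F)c1`?

The ketene `CC[CH:7]=[C:3]=O` bears an ethyl group and one hydrogen on C7, and C7 is double-bonded to C3, whose other double bond goes to the ketene oxygen. The aldehyde `FC(F)(F)c1cccc([CH:8]=[O:4])c1` bears one hydrogen and an aryl ring on C8, and C8 is double-bonded to O4. That aryl ring is a benzene ring with a trifluoromethyl group in the meta position to C8. The step drawn here, read from left to right, is a [2+2] cycloaddition of a ketene with a carbonyl compound to a beta-lactone.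

Two bonds form, and each joins an atom of the ketene to an atom of the aldehyde. C7-C8 is a new carbon-carbon bond, between the ethyl-bearing carbon of the ketene and the carbonyl carbon of the aldehyde. C3-O4 is a new carbon-oxygen bond, between the ketene carbon that bears the oxygen and the aldehyde oxygen. C7-C3 drops to a single bond. C8-O4 drops to a single bond. The double bond from C3 to the ketene oxygen is drawn on both sides of the arrow, and the ethyl group, the benzene ring and the trifluoromethyl group stand unchanged on both sides.

The product `CC[C@H:7]1[C:3](=O)[O:4][C@@H:8]1c1cccc(C(F)(F)F)c1` holds a new four-membered ring of C7, C3, O4 and C8, with C3 as its carbonyl carbon and O4 as its ring oxygen. In that ring C7 bears the ethyl group and a hydrogen, C8 bears the aryl ring and a hydrogen, and both carbons are drawn as stereocentres.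

On geometries from B3LYP-D3(BJ)/def2-SVP throughout: electronic energies in the gas phase, with barriers from the separated molecules. -0.4 kcal/mol: by so much this step's barrier moves from M06-2X/def2-TZVP, 23.1 kcal/mol, to ωB97M-V/def2-TZVP, 22.7 kcal/mol. Eight of ten of the 357 steps of its class computed alike show a move between -1.3 kcal/mol and 0.0 kcal/mol, with a median of -0.9 kcal/mol: this step lies inside that span. A next step of this class computed alike: its barrier at M06-2X/def2-TZVP plus the class's median, give or take 0.9 kcal/mol, is what to expect at ωB97M-V/def2-TZVP: it held in eight of ten or more of these steps. Held against this step: the sum, 22.2 kcal/mol, lies 0.5 kcal/mol from the barrier at ωB97M-V/def2-TZVP, 22.7 kcal/mol: inside the allowance.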